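Student: What happens in this step, `COc1ccccc1[C:7]1=[CH:1][C@@H:5]([SiH3:4])[CH:8]=[CH:3]1>>COc1ccccc1[C:7]1=[CH:3][C@H:8]([SiH3:4])[CH:5]=[CH:1]1`, and how high is its barrier?

Tutor: Start with the bonds that have to be made and broken: Si4-C8 forms and Si4-C5 breaks. As drawn, from left to right, this step is a [1,5]-sigmatropic shift of a silyl group around a cyclopentadiene ring.

Now read the reactant. It is a cyclopentadiene, a five-membered ring of carbon atoms with two double bonds, and it carries two substituents. Going round the ring, the atoms are C7, C1, C5, C8 and C3, and C3 is joined back to C7. The double bonds of the reactant are C7-C1 and C8-C3.

C5 is the one saturated ring carbon. It bears the silyl group, with silicon labelled Si4, and one hydrogen. C1, C8 and C3 each bear one hydrogen. C7 bears an ortho-methoxyphenyl group and no hydrogen. C5 and C8 are neighbours, joined by a single bond, and that single bond stays single on both sides of the arrow. The silyl group therefore passes between two adjacent ring carbons.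

The four ring bonds on either side of that pair all change. C5-C1 rises to a double bond, and so does C3-C7. C8-C3 drops to a single bond, and so does C7-C1.

New in the product is the saturated carbon: C8 now bears silicon and its hydrogen, and C5 bears hydrogen alone. The methoxy group and the benzene ring are untouched. Written without labels, the two structures differ only in the chirality mark at the carbon bearing silicon, so the product as drawn is the mirror image of the reactant.

Gas phase, electronic energies, barriers from the reactant at its lowest located minimum; the geometries come from B3LYP-D3(BJ)/def2-SVP. Between B3LYP-D3(BJ)/def2-SVP and B3LYP-D3(BJ)/def2-TZVP this step's barrier moves by -0.2 kcal/mol: from 14.8 kcal/mol to 14.6 kcal/mol. Over 212 steps of the class, computed alike, that change has a median of -0.1 kcal/mol; its middle eight tenths run from -0.5 kcal/mol to +0.3 kcal/mol: this step lies inside that span. The class's median move, -0.1 kcal/mol, is small: what counts on a next step of this class computed alike is the allowance: the barrier at B3LYP-D3(BJ)/def2-SVP with the median added came within 0.4 kcal/mol of the barrier at B3LYP-D3(BJ)/def2-TZVP in eight of ten or more of these steps. Held against this step: the sum, 14.7 kcal/mol, lies 0.1 kcal/mol from the barrier at B3LYP-D3(BJ)/def2-TZVP, 14.6 kcal/mol: inside the allowance.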